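I begin with what is drawn: `c1(/[CH:3]=[CH:7]/C(Nc2ccccc2)=O)c(cc(O)cc1)O.C1[CH:4]=[CH:5][CH:6]=[CH:9]1.FC(c1cc(cc(c1)NC(NC1CCCCC1)=S)C(F)(F)F)(F)F>>N(C([C@H:7]1[C@H:4]2[CH:5]=[CH:6][C@H:9](C2)[C@@H:3]1c1c(O)cc(cc1)O)=O)c1ccccc1.C1CCCCC1NC(=S)Nc1cc(C(F)(F)F)cc(c1)C(F)(F)F`. I read it atom by atom. C7 carries the amide carbonyl. C3 carries the ring with the two hydroxy groups. C7 and C3 share a double bond. In the cyclopentadiene, C9 and C4 are the outer carbons of the diene. C3-C9 forms. C7-C4 forms. C7-C3 turns into a single bond. C9-C6 and C5-C4 drop to single bonds, and C6-C5 turns into a double bond. The aryl cyclohexyl thiourea is drawn the same on both sides.

In kind, the step is a Diels-Alder reaction of an unsaturated carbonyl compound with a thiourea beside it.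

Before any number, I take up a blind forecast. The forecaster had the structures, the bonds that change, the method and what was asked, and no number. The forecaster reasoned that the step is concerted and that the thiourea remains unchanged. The forecaster thought the cyclopentadiene very reactive, locked in the reactive shape. The forecaster judged the substrate less favorable, with a disubstituted alkene and an amide that is only a moderate acceptor. The two hydroxy groups should make the ring strongly electron-donating, and that should lower the electrophilicity of the alkene. Part of the conjugation of that ring with the alkene should be lost at the saddle point. The electron-poor aryl ring of the thiourea should help it polarize the carbonyl and recover part of that penalty.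

For the geometry, the forecaster reasoned that the acceptor polarizes the alkene and makes C3 the more electrophilic terminus. C3-C9 should then form earlier, and thiourea binding should reinforce that preference. Donation from the aryl ring could also stabilize positive character at C3. The forecaster judged the unevenness to be moderate and expected a concerted transition state with C3-C9 the shorter of the two forming bonds.

Now the calculation. The measure is gas-phase electronic energy, from the minimum at the start of the path; in that minimum the molecules form one complex. A neural network potential named OrbMol v2 produced both geometries and energies. The potential was built to copy ωB97M-V/def2-TZVPD. A small network taught on related steps at the potential's target DFT level corrected both geometries and energies.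

I take the energy now. The computation yields an activation barrier of 20.7 kcal/mol. The blind guess of 21.0 kcal/mol for the barrier lay 0.3 kcal/mol too high. The start is one located arrangement of the partners, in one conformer, which need not be the lowest.

I note the balance of the step too: an energy of reaction of -17.1 kcal/mol from one end of the path to the other, the products staying together as one complex.

Now the bonds. Bond orders are Wiberg values, by GFN2-xTB. For the alkene carbons I read C7-C3 with a bond order of 1.39 in the transition structure. Then the ring of the cyclopentadiene, where I read C9-C6 with a bond order of 1.41, C6-C5 with a bond order of 1.42 and C5-C4 with a bond order of 1.47. The forming bonds carry C3-C9 with a bond order of 0.39 and C7-C4 with a bond order of 0.27.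

I want the distances next. The calculation returns C3-C9 of length 1.57 Å at the product end and a C7-C4 distance of 1.57 Å at the path's end.

Now the saddle point itself. The computed structure shows a C3-C9 distance of 2.07 Å at the transition state. The guess of 2.13 Å for C3-C9 ended up 0.06 Å too long. The same structure has C7-C4 measuring 2.30 Å in the transition structure. The forecast of 2.35 Å for C7-C4 was 0.05 Å too long. A hydrogen bond that is not drawn joins a hydrogen on nitrogen of the aryl cyclohexyl thiourea to a carbonyl oxygen at all three points. A hydrogen bond that is not drawn joins another hydrogen on nitrogen of the aryl cyclohexyl thiourea to a carbonyl oxygen at all three points. The carbonyl group on the alkene lies under the diene (endo), and the other approach is not told here.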